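A: Read the groups off the reaction as drawn: `CN(C)/[CH:6]=[CH:4]/[O:1][CH2:3]/[CH:9]=[CH:2]\C>>CN(C)[C@H:6]([C@@H:2](C)[CH:9]=[CH2:3])[CH:4]=[O:1]`. C6 carries a dimethylamino group and a hydrogen, and a double bond joins it to C4. C4 is bonded to O1, and O1 is bonded to the methylene carbon C3. C3 is bonded to C9, a double bond joins C9 to C2, and C2 carries a methyl group.

B: How are the two double bonds drawn in the reactant?

A: Across C6 and C4 the nitrogen and O1 stand trans. Across C9 and C2 the methyl group and C3 stand cis.

B: Where does the new carbon-carbon bond go?

A: The chain of six atoms runs C6, C4, O1, C3, C9, C2, and its two ends are C6 and C2. In the product as drawn, C6 is bonded to C2.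

B: And what has become of O1 in the product?

A: O1 is now the oxygen of an aldehyde group on C4, and C4 sits on C6 beside the dimethylamino group. C2 carries the methyl group and a vinyl group made of C9 and C3. C6 and C2 are both stereocentres as drawn.

B: Then list the bond changes.

A: C6-C2 forms and O1-C3 breaks. C4-O1 rises to a double bond, and C3-C9 rises to a double bond. C6-C4 drops to a single bond, and C9-C2 drops to a single bond. That makes one bond made and one bond lost, with all six atoms of the chain involved in the same step.

B: What shape do those atoms take at the saddle point?

A: At the transition state the reacting atoms form a ring of six atoms, and the calculation finds a boat.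

B: How high does that saddle point lie?

A: Each number in a solvent rests on single points at the gas-phase geometries, in electronic energy at B3LYP-D3(BJ)/def2-SVP, and is set against the gas phase; the barrier is counted from the minimum at the reactant end of the path; up to 0.5 kcal/mol counts as about the same. The calculation gives this step a barrier of 25.0 kcal/mol in the gas phase.

B: In the conductor-like model acetonitrile lowers the barrier by 2.5 kcal/mol and toluene lowers it by 1.3 kcal/mol. In SMD acetonitrile lowers the barrier by 1.3 kcal/mol and toluene lowers it by 0.5 kcal/mol: the second counts as about the same as in the gas phase.

A: For acetonitrile SMD leaves the barrier 1.2 kcal/mol above the conductor-like model's, the larger of the two gaps between the models.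

B: The charges are IAO charges. The labelled atoms are the six of the drawn chain, C6, C4, O1, C3, C9 and C2: C6-C2 forms, O1-C3 breaks, C4-O1 rises to a double bond, C3-C9 rises to a double bond, C6-C4 drops to a single bond and C9-C2 drops to a single bond.

A: The labelled atoms bear 0.27 e more charge, whatever its sign, at the transition state than at the reactant end of the path. Take 100 steps computed alike whose labelled atoms bear over 0.10 e more charge, signs aside, at the transition state: acetonitrile in the conductor-like model lowers the barrier in 64 of them, leaves it about the same in 20 and raises it in 16; this step is among the 64 with the lower barrier; in SMD acetonitrile lowers this step's barrier. On the same geometries the more reliable ωB97M-V/def2-TZVP gives this step a gas-phase barrier of 34.0 kcal/mol.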